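For the four paths that join the two molecules named below, how high is each barrier, and what at the transition states goes along with it?

All four paths start from the same two molecules, the diene `C/[CH:4]=[CH:1]/[CH:9]=[CH:5]/CO` and the dienophile `O=C1OC[CH:2]=[CH:6]1`. In the diene, C4 carries the methyl group and C5 the hydroxymethyl group, while C1 and C9 are its two inner carbons. In the dienophile, C2 and C6 share the double bond of a ring of five atoms: C6 is bonded to the carbonyl carbon, C2 to the methylene carbon on the ring oxygen. Every path joins the two ends of the diene to C2 and C6, and every product holds a new ring of six carbons fused to the ring of the dienophile. Two bonds form on each path. In the same step C1-C9 rises to a double bond, C4-C1 drops to a single bond, C9-C5 drops to a single bond, and C6-C2 drops to a single bond.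

The fork lies in which diene end meets which carbon, and in the name of the transition state. Path 2 runs `C/[CH:4]=[CH:1]/[CH:9]=[CH:5]/CO.O=C1OC[CH:2]=[CH:6]1>>C[C@H:4]1[CH:1]=[CH:9][C@@H:5](CO)[C@@H:2]2COC(=O)[C@H:6]12`, forming C4-C6 and C5-C2. Path 1 forms the same two bonds and reaches `C[C@@H]1C=C[C@H](CO)[C@@H]2COC(=O)[C@@H]21`. Path 3 runs `C/[CH:4]=[CH:1]/[CH:9]=[CH:5]/CO.O=C1OC[CH:2]=[CH:6]1>>C[C@H:4]1[CH:1]=[CH:9][C@@H:5](CO)[C@H:6]2C(=O)OC[C@@H:2]12`, forming C4-C2 and C5-C6. Path 4 forms the same two bonds and reaches `C[C@H:4]1[CH:1]=[CH:9][C@@H:5](CO)[C@@H:6]2C(=O)OC[C@@H:2]21`. Path 1 and path 3 go by an endo transition state, path 2 and path 4 by an exo one. At an endo transition state the rest of the dienophile's ring points towards C1 and C9, at an exo one away from them.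

Two questions stay open. Which barrier belongs to which path? And do the charges on C4 and C5 go along with those barriers?

Each path reaches a transition state whose reacting atoms form a ring of six atoms. By bond order is meant the Wiberg bond order in the IAO basis, by charge the IAO charge, at B3LYP-D3(BJ)/def2-SVP. How far have the two new bonds come at each saddle point? For the exo transition state of path 2, the two forming bonds have made 36% of their change in bond order on average at the transition state of path 2, with a synchronicity of 0.84 at the transition state of path 2. For the endo transition state of path 3, the two forming bonds have made 36% of their change in bond order on average at the transition state of path 3, with a synchronicity of 0.81 at the transition state of path 3. For the exo transition state of path 4, the two forming bonds have made 36% of their change in bond order on average at the transition state of path 4, with a synchronicity of 0.85 at the transition state of path 4. For the endo transition state of path 1, the two forming bonds have made 36% of their change in bond order on average at the transition state of path 1, with a synchronicity of 0.82 at the transition state of path 1. The transition state is early in all four paths.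

Now the heights of these transition states. What follows is electronic energy at ωB97M-V/def2-TZVP on geometries from B3LYP-D3(BJ)/def2-SVP in the gas phase, with each barrier counted from the separated molecules, wherever nothing else is named. The four transition states line up in the calculation, in rising order of the barrier in electronic energy above the separated molecules at ωB97M-V/def2-TZVP//B3LYP-D3(BJ)/def2-SVP in the gas phase: path 3, 13.5 kcal/mol; path 4, 17.2 kcal/mol; path 1, 18.5 kcal/mol; path 2, 20.4 kcal/mol. Path 3 is favoured over path 4, of the paths computed. For this pair, the barrier in electronic energy above the separated molecules at ωB97M-V/def2-TZVP//B3LYP-D3(BJ)/def2-SVP in the gas phase of path 4 lies 3.7 kcal/mol above that of path 3. Set beside path 3, the barrier in electronic energy above the separated molecules at ωB97M-V/def2-TZVP//B3LYP-D3(BJ)/def2-SVP in the gas phase of path 1 lies 5.0 kcal/mol above that of path 3. For the remaining path, the barrier in electronic energy above the separated molecules at ωB97M-V/def2-TZVP//B3LYP-D3(BJ)/def2-SVP in the gas phase of path 2 lies 6.9 kcal/mol above that of path 3. The series spans a range of 6.9 kcal/mol between the lowest and the highest value of the barrier in electronic energy above the separated molecules at ωB97M-V/def2-TZVP//B3LYP-D3(BJ)/def2-SVP in the gas phase in the series.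

Each path also has its reaction energy, in rising order of the reaction energy in electronic energy between the separate, relaxed molecules of the two sides at ωB97M-V/def2-TZVP//B3LYP-D3(BJ)/def2-SVP in the gas phase: path 4, -44.0 kcal/mol; path 2, -42.9 kcal/mol, and path 3, -42.7 kcal/mol, about the same; path 1, -38.2 kcal/mol. Does the reaction energy go along with the barrier here?

Among the four paths, in three of the five pairs that differ in both, the lower barrier in electronic energy above the separated molecules at ωB97M-V/def2-TZVP//B3LYP-D3(BJ)/def2-SVP in the gas phase goes with the lower reaction energy between the separate, relaxed molecules of the two sides, in the other two with the higher: the two do not go one way together; in one further pair the barrier differs though the reaction energy does not.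

Now the charges at the transition states. On the dienophile, path 3 shows a charge of -0.23 e on C6 at the transition state of path 3 beside a charge of -0.14 e on C2. Path 4 shows a charge of -0.24 e on C6 at the transition state of path 4 beside a charge of -0.14 e on C2. Path 1 shows a charge of -0.23 e on C6 at the transition state of path 1 beside a charge of -0.14 e on C2. Path 2 shows a charge of -0.23 e on C6 at the transition state of path 2 beside a charge of -0.14 e on C2.

The diene end C4 comes next, in rising order of the charge on C4 at the transition state: path 3, -0.10 e, and path 4, -0.10 e, about the same; path 1, -0.07 e, and path 2, -0.06 e, about the same. Does the charge on C4 at the transition state go along with the barrier?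

Among the four paths, in every pair that differs in both, the lower barrier in electronic energy above the separated molecules at ωB97M-V/def2-TZVP//B3LYP-D3(BJ)/def2-SVP in the gas phase goes with the more negative charge on C4 at the transition state; in two further pairs the barrier differs though that charge does not.

Now the other diene end, C5, in rising order of the charge on C5 at the transition state: path 1, -0.13 e, and path 2, -0.13 e, about the same; path 3, -0.09 e, and path 4, -0.09 e, about the same. Does the charge on C5 at the transition state go along with the barrier?

Among the four paths, in every pair that differs in both, the lower barrier in electronic energy above the separated molecules at ωB97M-V/def2-TZVP//B3LYP-D3(BJ)/def2-SVP in the gas phase goes with the less negative charge on C5 at the transition state; in two further pairs the barrier differs though that charge does not.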